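`CO[C:7]1=[C:4](Cl)[CH2:3][O:1][C:5](=O)[CH2:6]1>>CO[C:7]([C:4](Cl)=[CH2:3])=[CH2:6].O=[C:5]=[O:1]`

`O=[C:5]1[CH2:6][C:7](C(F)F)=[C:4](Cl)[CH2:3][O:1]1>>O=[C:5]=[O:1].FC(F)[C:7](=[CH2:6])[C:4](Cl)=[CH2:3]`

Each of the two reactions drawn here, read from left to right, is a retro-hetero-Diels-Alder loss of carbon dioxide from a 3,6-dihydro-2-pyranone to a diene.

Both reactants share one skeleton. Going round the six ring atoms of either one, O1 is joined to the carbonyl carbon C5, C5 to the methylene C6, C6 to C7, C7 by a double bond to C4, C4 to the methylene C3, and C3 back to O1. So each is a cyclic ester with one ring alkene, and C4 carries a chlorine atom in both. Two single bonds of the ring break, C6-C5 and C3-O1, and no new connection between atoms is made. C6-C7 rises to a double bond. C4-C3 rises to a double bond. O1-C5 rises to a double bond. C7-C4 drops to a single bond.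

The one change is the group on C7: a methoxy group in the methoxy member, a difluoromethyl group in the difluoromethyl member. C7 neither makes nor breaks a connection, yet both of its ring bonds change order, and it stands next to C6, one end of the breaking C6-C5 bond.

Each reaction gives carbon dioxide, built from C5, O1 and the carbonyl oxygen, and an open-chain diene with C6 and C3 as its methylene ends. The diene keeps the chlorine on C4 and the varied group on C7.

The numbers compared are barriers at B3LYP-D3(BJ)/def2-SVP in the gas phase; at 1.0 kcal/mol or less a gap counts as too close to call; no structure is optimised anew for the other kind of energy: geometries and harmonic frequencies are those of B3LYP-D3(BJ)/def2-SVP; for either member a barrier is the height above the reactant at its lowest located minimum; 298.15 K and 1 atm, ideal gas, are the conditions of the free energies.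

The methoxy member comes to a barrier of 32.5 kcal/mol in electronic energy, the difluoromethyl member to one of 46.0 kcal/mol; the methoxy member's is the lower by 13.5 kcal/mol.

In free energy one finds a barrier of 31.0 kcal/mol for the methoxy member and of 44.2 kcal/mol for the difluoromethyl member; between the two lies a gap of 13.2 kcal/mol, the methoxy member being the lower.

Between electronic energy and free energy the two barriers move by -1.5 kcal/mol (the methoxy member) and -1.8 kcal/mol (the difluoromethyl member); taken as the difluoromethyl member's barrier less the methoxy member's, the gap is +13.5 kcal/mol in electronic energy and +13.2 kcal/mol in free energy, a move of 0.3 kcal/mol.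

For the 387 pairs counted in this class, which 306 reactions make up, a single barrier moves by a median of 2.1 kcal/mol, the gap of a pair by a median of 0.5 kcal/mol, signs left aside; eight of ten gaps stay within 1.1 kcal/mol; the order that is called in electronic energy, in 267 pairs, stands in free energy in 242, is turned round in 1 and is too close to call in 24; this pair is one of those counted.

As for a further pair of this class, the estimate of the gap in free energy is the gap in electronic energy, to within 1.1 kcal/mol in eight cases of ten; against a gap's 0.5 kcal/mol, a barrier's own median move is 2.1 kcal/mol: twice as much or more; these numbers are on the change of the kind of energy alone, not on how true the harmonic treatment is.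

This pair's gap moves by 0.3 kcal/mol, within the allowance of 1.1 kcal/mol; the methoxy member has the lower barrier in electronic energy and in free energy alike: the order holds.

How often such an estimate holds was counted on some computed cases of the class; for further cases it may hold less often.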